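Which bonds change between which labelled atoms, and what does each reacting atom bear, when `O=[c:9]1[o:3][c:5](-c2ccc(-c3ccccc3F)cc2)[n:6][s:1]1>>O=[C:9]=[O:3].Fc1ccccc1-c1ccc([C:5]#[N+:6][S-:1])cc1` is read from left to right? The step drawn here, read from left to right, is a loss of carbon dioxide from a 1,3,4-oxathiazol-2-one to a nitrile sulfide. Two bonds have to be broken, C5-O3 and S1-C9, and the step makes no bond between atoms that were apart in the reactant.

The reactant `O=[c:9]1[o:3][c:5](-c2ccc(-c3ccccc3F)cc2)[n:6][s:1]1` is a five-membered ring whose atoms run in the order C9, O3, C5, N6, S1, with S1 joined back to C9. C9 stands between O3 and S1 and carries an exocyclic oxygen by a double bond. C5 stands between O3 and N6 and carries the one substituent on the ring, an aryl group. That group is a benzene ring joined to C5 through one of its carbons; the carbon opposite carries a second benzene ring, and this second ring has a fluorine on the carbon next to the bond between the two rings. N6 and S1 carry no substituent.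

Breaking C5-O3 and S1-C9 opens the ring at two places and divides it into two molecules. C9 and O3 leave with the exocyclic oxygen as `O=[C:9]=[O:3]`: C9-O3 rises to a double bond, and C9 now bears two double bonds to oxygen. The other product is `Fc1ccccc1-c1ccc([C:5]#[N+:6][S-:1])cc1`: C5-N6 rises to a triple bond, C5 keeps the aryl group, N6 bears a formal positive charge, and S1, now the end of the chain, bears a formal negative charge.

Counted from the reactant at its lowest located minimum: electronic energies, gas phase, geometries from B3LYP-D3(BJ)/def2-SVP throughout. This step's barrier reads 33.7 kcal/mol at B3LYP-D3(BJ)/def2-SVP and 33.2 kcal/mol at B3LYP-D3(BJ)/def2-TZVP, a move by -0.5 kcal/mol. That move has a median of -0.6 kcal/mol in its class (170 steps computed alike) and runs from -1.0 kcal/mol to -0.3 kcal/mol in eight of ten: this step lies inside that span. For a next step of this class computed alike: add the class's median to the barrier at B3LYP-D3(BJ)/def2-SVP and allow for 0.4 kcal/mol: in eight of ten or more of these steps the sum lay that near the barrier at B3LYP-D3(BJ)/def2-TZVP. For this step too the sum came within the allowance: 33.1 kcal/mol, 0.1 kcal/mol from its barrier at B3LYP-D3(BJ)/def2-TZVP; without the median added the miss is 0.5 kcal/mol; this step is one of the 170 steps counted. On the same geometries the more reliable ωB97M-V/def2-TZVP gives this step a barrier of 41.5 kcal/mol.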